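The reaction as drawn, `CC/[CH:6]=[C:1](\Cl)[CH+][CH:3]=[CH2:5]>>CC[C@@H:6]1[CH2:5][CH+:3]C=[C:1]1Cl`, carries an ethyl group on C6 and a chlorine atom on C1, and these two carbons share a double bond; C5, at the other end of the chain, is a methylene end with two hydrogens and no substituent. As drawn, from left to right, this step is a 4 pi electrocyclic ring closure of a pentadienyl cation.

The reactant, `[CH2:5]=[CH:3][CH+]/[C:1](Cl)=[CH:6]/CC`, has a chain of five carbons that runs, from the substituted end, C6, C1, an unlabelled methine carbon, C3 and C5. The formal positive charge is drawn on the unlabelled carbon, which stands between the two double bonds, C1-C6 on one side and C5-C3 on the other. The chlorine on C1 therefore sits directly next to the charged carbon, while C3 carries one hydrogen and no other group. C6 bears one hydrogen beside its ethyl group, and C1 bears no hydrogen. The drawing also fixes the geometry of the substituted double bond: the ethyl group on C6 stands cis to the chlorine on C1 and trans to the charged carbon.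

The two ends of the chain are the atoms that must meet. C5 and C6 become joined, and the new bond C5-C6 closes the ring. C1-C6 drops to a single bond, and C5-C3 drops to a single bond. The product, `CC[C@@H:6]1[CH2:5][CH+:3]C=[C:1]1Cl`, is a five-membered carbocycle in which C6 is a drawn stereocentre bearing hydrogen and the ethyl group, C5 is a ring methylene, C3 carries the formal positive charge, and C1 keeps its chlorine and has a double bond to the unlabelled ring carbon.

The geometries come from B3LYP-D3(BJ)/def2-SVP; the barriers, electronic energies in the gas phase, count from the reactant at its lowest located minimum. At B3LYP/def2-SVP this step's barrier is 14.6 kcal/mol, at B3LYP-D3(BJ)/def2-SVP 12.5 kcal/mol: a move by -2.1 kcal/mol. Among the 87 steps of its class computed alike the median move is -1.2 kcal/mol; between -2.3 kcal/mol and -0.2 kcal/mol lie eight of ten: this step lies inside that span. The barrier at B3LYP/def2-SVP with the class's median added came within 1.1 kcal/mol of the barrier at B3LYP-D3(BJ)/def2-SVP in eight of ten or more of these steps: allow for as much on a next step of the class. For this step too the sum came within the allowance: 13.4 kcal/mol, 0.9 kcal/mol from its barrier at B3LYP-D3(BJ)/def2-SVP; without the median added the miss is 2.1 kcal/mol; this step is itself among the 87 steps counted.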